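What happens when this carbon-nitrogen-carbon chain meets the small ring, and how high is the barrier?

Start with the drawing, `C[C:6]#[N+:1][CH2-:9].C1[CH:8]=[CH:2]1>>C[C:6]1=[N:1][CH2:9][C@@H:2]2C[C@H:8]12`, and with what stands on each reacting atom. The left partner is a chain of three atoms, C6, N1 and C9, with a methyl group on C6. C6 is joined to N1 by a triple bond as drawn, and N1 bears a formal positive charge. The other neighbour of N1 is C9, a methylene end with two hydrogens and a formal negative charge. The chain thus has two carbon termini, C6 and C9, with N1 between them. The right partner is cyclopropene, a three-membered ring. Its double bond joins C2 and C8. Each of these carries one hydrogen, and both are bonded to the third ring carbon, a methylene group. As drawn, C2 and C8 are alike.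

Now read across the arrow. In the product, C6 is bonded to C8 and C9 is bonded to C2. So C6-C8 forms and C9-C2 forms, both in the same step, and C8-C2 drops to a single bond. The carbon-nitrogen bond beside the methyl group is triple in the left partner and double in the product, and the product bears no formal charges. Follow the atoms round: C6, N1, C9, C2, C8 and back to C6. That is a five-membered ring, and it shares C2 and C8 with the three-membered ring that comes over from cyclopropene.

The height of the barrier takes a calculation. Energies are electronic, at B3LYP-D3(BJ)/def2-SVP; the barrier is counted from the complex of the two partners; each number in a solvent rests on single points at the gas-phase geometries and is set against the gas phase; 0.5 kcal/mol or less counts as about the same. The calculation gives this step a barrier of 3.0 kcal/mol in the gas phase. In the conductor-like model acetonitrile raises the barrier by 0.3 kcal/mol and toluene raises it by 0.2 kcal/mol: both count as about the same as in the gas phase. In SMD acetonitrile raises the barrier by 0.6 kcal/mol and toluene raises it by 0.4 kcal/mol: the second counts as about the same as in the gas phase. The conductor-like model and SMD lie within 0.5 kcal/mol of each other in the barrier, for each solvent. In the drawn product, C2 and C8 each still hold one hydrogen. Charges are IAO charges. The labelled atoms are C6, the carbon bearing the methyl group, N1, the nitrogen beside it, C9, the methylene end, and C2 and C8, the two carbons of the ring's double bond; at them C6-C8 forms, C9-C2 forms and C8-C2 drops to a single bond. The labelled atoms bear about as much charge, whatever its sign, at the transition state as at the reactant end of the path. Of every 100 steps computed alike whose labelled atoms bear about as much charge, signs aside, at the transition state, acetonitrile in the conductor-like model lowers the barrier in 51, leaves it about the same in 33 and raises it in 16: this step is one of the 33 with about the same barrier; in SMD acetonitrile raises this step's barrier.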